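Two bonds have to be made in `C[N-:1][N+:5]#[C:7]c1ccccc1.FC(F)(F)[N:4]=[CH2:9]>>C[N:1]1[N:5]=[C:7](c2ccccc2)[N:4](C(F)(F)F)[CH2:9]1`: C7-N4 and N1-C9. As drawn, from left to right, this step is a 1,3-dipolar cycloaddition of a nitrile imine to an imine. On the left stand two molecules. In the first, N1 carries the methyl group and a formal negative charge, N5 carries a formal positive charge, and C7 carries the phenyl group and is joined to N5 by a triple bond as drawn. In the second, N4 carries the trifluoromethyl group and is joined by a double bond to the methylene end C9. On the right, N1, N5, C7, N4 and C9 make a ring of five atoms. N4-C9 drops to a single bond, and C7-N5 is drawn as a double bond in the product.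

How high is the saddle point on the way to this ring? Which number stands for that height once the kind of energy is changed, and which once the level is changed on the same geometries?

The level is ωB97M-V/def2-TZVP//B3LYP-D3(BJ)/def2-SVP in the gas phase and the energies are given in electronic energy, unless something else is named; a barrier is counted from the complex of the two partners. The calculation arrives at a 3.1 kcal/mol barrier in electronic energy above the complex of the two partners at ωB97M-V/def2-TZVP//B3LYP-D3(BJ)/def2-SVP in the gas phase.

Zero-point energy comes next, with a 3.4 kcal/mol barrier in electronic energy with zero-point energy above the complex of the two partners at ωB97M-V/def2-TZVP//B3LYP-D3(BJ)/def2-SVP in the gas phase. Put as a shift, going from electronic energy to electronic energy with zero-point energy at B3LYP-D3(BJ)/def2-SVP in the gas phase moves the barrier, counted from the complex of the two partners, by 0.3 kcal/mol, which counts as about the same. Enthalpy brings a 2.4 kcal/mol barrier in enthalpy above the complex of the two partners at ωB97M-V/def2-TZVP//B3LYP-D3(BJ)/def2-SVP in the gas phase. As a shift, going from electronic energy to enthalpy at B3LYP-D3(BJ)/def2-SVP in the gas phase moves the barrier, counted from the complex of the two partners, by 0.7 kcal/mol, which counts as about the same. The harmonic free energy stands at a 6.0 kcal/mol barrier in free energy (harmonic, 1 atm) above the complex of the two partners at ωB97M-V/def2-TZVP//B3LYP-D3(BJ)/def2-SVP in the gas phase. For the shift itself, going from electronic energy to free energy (harmonic, 1 atm) at B3LYP-D3(BJ)/def2-SVP in the gas phase raises the barrier, counted from the complex of the two partners, by 2.9 kcal/mol. The treatment of the low modes brings a 4.8 kcal/mol barrier in free energy (low modes after Grimme, 1 atm) above the complex of the two partners at ωB97M-V/def2-TZVP//B3LYP-D3(BJ)/def2-SVP in the gas phase. For that shift, going from electronic energy to free energy (low modes after Grimme, 1 atm) at B3LYP-D3(BJ)/def2-SVP in the gas phase raises the barrier, counted from the complex of the two partners, by 1.7 kcal/mol.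

A standard state fixes the concentration or pressure of each dissolved species to which its free energy refers. The harmonic treatment on the other standard state comes to a 6.0 kcal/mol barrier in free energy (harmonic, 1 M) above the complex of the two partners at ωB97M-V/def2-TZVP//B3LYP-D3(BJ)/def2-SVP in the gas phase. The low-mode treatment on that standard state comes to a 4.8 kcal/mol barrier in free energy (low modes after Grimme, 1 M) above the complex of the two partners at ωB97M-V/def2-TZVP//B3LYP-D3(BJ)/def2-SVP in the gas phase.

The geometries now stay as they are and the level changes: with the saddle point and the minima on both sides kept as optimised at B3LYP-D3(BJ)/def2-SVP, the barrier in electronic energy above the complex of the two partners in the gas phase comes to 3.0 kcal/mol at B3LYP-D3(BJ)/def2-SVP, 2.4 kcal/mol at PBE0-D3(BJ)/def2-TZVP, 5.3 kcal/mol at ωB97X-D/def2-TZVP and 3.1 kcal/mol at ωB97M-V/def2-TZVP. Set against the level of the geometries, going from B3LYP-D3(BJ)/def2-SVP to PBE0-D3(BJ)/def2-TZVP//B3LYP-D3(BJ)/def2-SVP, in electronic energy in the gas phase, moves the barrier, counted from the complex of the two partners, by 0.6 kcal/mol, which counts as about the same. Next, going from B3LYP-D3(BJ)/def2-SVP to ωB97X-D/def2-TZVP//B3LYP-D3(BJ)/def2-SVP, in electronic energy in the gas phase, raises the barrier, counted from the complex of the two partners, by 2.3 kcal/mol.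

Solvent enters last, through two continuum models for each of two solvents. For the first solvent, going from the gas phase to a conductor-like polarizable continuum model of acetonitrile at B3LYP-D3(BJ)/def2-SVP, in electronic energy, moves the barrier, counted from the complex of the two partners, by 0.5 kcal/mol, which counts as about the same, and going from the gas phase to the SMD (solvation model based on density) continuum model of acetonitrile at B3LYP-D3(BJ)/def2-SVP, in electronic energy, moves the barrier, counted from the complex of the two partners, by 0.4 kcal/mol, which counts as about the same. For the second, going from the gas phase to a conductor-like polarizable continuum model of toluene at B3LYP-D3(BJ)/def2-SVP, in electronic energy, moves the barrier, counted from the complex of the two partners, by 0.2 kcal/mol, which counts as about the same, and going from the gas phase to the SMD (solvation model based on density) continuum model of toluene at B3LYP-D3(BJ)/def2-SVP, in electronic energy, moves the barrier, counted from the complex of the two partners, by 0.1 kcal/mol, which counts as about the same.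

The step brings a -51.0 kcal/mol reaction energy in electronic energy between the minima at the two ends of the path at B3LYP-D3(BJ)/def2-SVP in the gas phase. The ring closure shows a -58.3 kcal/mol reaction energy in electronic energy between the minima at the two ends of the path at ωB97M-V/def2-TZVP//B3LYP-D3(BJ)/def2-SVP in the gas phase.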